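Looking at `C=CCOc1ccc(N(C)C)cc1` and at `C=CC[C@H]1C=C(N(C)C)C=CC1=O`, the forecaster thought at once of a sigmatropic shift of an allyl aryl ether through a chair. Let us put the labelled reaction on the board, `CN(C)[c:5]1[cH:3][cH:10][c:6]([O:2][CH2:4][CH:11]=[CH2:12])[cH:13][cH:7]1>>CN(C)[C:5]1=[CH:3][C@H:10]([CH2:12][CH:11]=[CH2:4])[C:6](=[O:2])[CH:13]=[CH:7]1`, and follow that reasoning before we look at any number.

What the drawing tells us is plain. O2 carries the allyl chain C4, C11, C12, and O2 sits on ring carbon C6, whose neighbour is C10. O2-C4 breaks. C10-C12 forms. The atoms O2, C4, C11, C12, C10 and C6 make up the ring of six at the saddle point, in a chair. The dimethylamino group stands on C5, across the drawn ring from C6, and the product is a cyclohexadienone with C10 now bearing four substituents.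

The forecaster reasoned that the ring gives up its special stability in the dienone, and it thought that the saddle point would already pay part of that price. It expected the dimethylamino group to feed electron density toward C10 (mistakenly, since that group feeds the carbons ortho and para to it, and C10 is meta) and to steady the oxygen-bearing fragment as the carbon-oxygen bond stretches, so the barrier should come down somewhat against the unsubstituted ether. For the geometry, the forecaster pictured a somewhat dissociative saddle point: the breaking bond should be stretched beyond its normal length, while the forming bond should still be long. The forecaster argued that bond making at a ring carbon would hang back. Because the product should lie above the reactant in energy, the forecaster judged that the saddle point would come late on the path.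

Now we turn to the calculation, and we begin with geometry. At the start we have an O2-C4 distance of 1.43 Å at the reactant end of the path, and the optimised saddle point has an O2-C4 distance of 2.18 Å at the transition state. On this breaking bond, the forecast of 2.00 Å for O2-C4 came out 0.18 Å too short. The new bond ends at a C10-C12 distance of 1.57 Å at the product end of the path. On the way there we find a C10-C12 distance of 2.24 Å at the transition state. The forecast of 2.20 Å for C10-C12 came out 0.04 Å too short, which counts as a hit.

Next we ask what the climb costs. A word on conventions: what follows is electronic energy at ωB97M-V/def2-TZVP on geometries from B3LYP-D3(BJ)/def2-SVP in the gas phase wherever nothing else is named, with each barrier counted from the reactant at its lowest located minimum. For this chair the calculation gives a barrier in electronic energy above the reactant at its lowest located minimum at ωB97M-V/def2-TZVP//B3LYP-D3(BJ)/def2-SVP in the gas phase that comes to 39.6 kcal/mol. As for that height, the blind forecast of 32.0 kcal/mol for the barrier in electronic energy above the reactant at its lowest located minimum at ωB97M-V/def2-TZVP//B3LYP-D3(BJ)/def2-SVP in the gas phase came out 7.6 kcal/mol too low. The two sides of the reaction are separated by a 6.4 kcal/mol reaction energy in electronic energy between the separate, relaxed molecules of the two sides at ωB97M-V/def2-TZVP//B3LYP-D3(BJ)/def2-SVP in the gas phase.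

What remains is where on the path the saddle point sits, and for that we need bond orders; by bond order is meant the Wiberg bond order in the IAO basis, by charge the IAO charge, at B3LYP-D3(BJ)/def2-SVP. The two bonds of the shift show a bond order of 0.27 for O2-C4 at the transition state and a bond order of 0.35 for C10-C12. Put as progress, O2-C4 has covered 72% of the way to its product bond order, and C10-C12 has covered 37% of the way to its product bond order. We also note that on average the two forming and breaking bonds stand at 54% of their change in bond order. Regarding the position, the blind forecast that the transition state would be late does not hold: the transition state is central.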